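`CCC[C@@H:7]1[O:3][O:1][O:9][CH2:8]1`

A propyl group and one hydrogen sit on C7, and two hydrogens sit on C8, in the reaction as drawn: `CCC[C@@H:7]1[O:3][O:1][O:9][CH2:8]1>>[O+:9]([O-:1])=[CH2:8].CCC[CH:7]=[O:3]`.

The step drawn here, read from left to right, is a cycloreversion of a primary ozonide to a carbonyl oxide and a carbonyl compound.

What does the reactant ring consist of? It is a five-membered ring of two carbons and three oxygens. Going round it from C7, the atoms run O3, O1, O9, C8 and back to C7, so the three oxygens stand in an unbroken row and the two carbons are direct neighbours. Every bond of the ring is drawn single, and the reactant bears no formal charge.

What stands on or next to the reacting atoms? C7 is the one substituted ring atom and the one stereocentre as drawn. Its propyl group is an unbranched chain, and the chain's carbon bonded to C7 is a methylene group. C8 is a plain methylene end of the ring, with a hydrogen pair as its only substituents. O1, O3 and O9 carry no group at all: each has ring neighbours alone.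

Which bonds break? Two do. C8-C7 breaks, which opens the ring at its carbon-carbon bond. O1-O3 breaks, which cuts the row of oxygens. No new bond forms between atoms that were apart in the reactant. Cutting the ring at these two places leaves two fragments: one holds C7 and O3, and the other holds C8, O9 and O1.

What becomes of the ring bonds that stay? C8-O9 rises to a double bond. O3-C7 rises to a double bond as well.

What are the two products? The fragment with C7 and O3 is butanal, the carbonyl compound. It keeps the propyl group and the hydrogen on C7, and the stereocentre drawn at C7 is gone. The fragment with C8 is the carbonyl oxide, the parent one, with two hydrogens on C8. Its O9 is drawn with a positive formal charge and its terminal O1 with a negative one. The propyl group therefore ends up on the carbonyl compound, and the carbonyl oxide carries hydrogens alone.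

Counted from the minimum at the reactant end of the path, the energies are electronic, at B3LYP-D3(BJ)/def2-SVP in the gas phase; how far a bond has come is measured by the share made of its change in Wiberg bond order from end to end of the path. This step's barrier is 18.2 kcal/mol and its reaction energy -7.7 kcal/mol. The saddle point in numbers: C8-C7 1.91 Å (bond order 0.50) and O1-O3 2.13 Å (bond order 0.33).

The 32 steps of its class, computed alike, have a median of 54% for how far the two breaking bonds have come at the saddle point, and eight of ten lie between 53% and 58%; here it is 58% on the mean: this step lies at the upper edge of that span. Halved at the median of their reaction energies, -10.1 kcal/mol, these steps show a median of 54% at the saddle points of the more downhill half and of 56% in the other half: in this class the bonds have come less far at the saddle points of the more downhill steps; this step is of the less downhill half. Beside two other classes computed alike, from the most downhill on, each with its median reaction energy and the median of how far the bonds have come at its saddle points: 258 steps of the kind a 1,3-dipolar cycloaddition of an azomethine ylide to an alkene: -43.0 kcal/mol, 27%; this step's own class, 32 steps: -10.1 kcal/mol, 54%; 74 steps of the kind a loss of dinitrogen from a 2,5-disubstituted tetrazole to a nitrile imine: +20.4 kcal/mol, 68%. In 0 of every 100 steps of this step's class the bond that stands in C8-C7's place is further along at the saddle point than the one in O1-O3's, in 91 the other way round; in 9 the two are level or no call can be made; in this step O1-O3 is the further along.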